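`C=[C:3]=[N:9]/[C:5](N)=[CH:4]/C`

Let us start where the forecaster starts, with nothing but the two drawings. The forecaster pictured the carbon end of an amino-substituted alkene attacking the middle carbon of a cumulated carbon-nitrogen unit. It reasoned that the amino group on C5 would push electron density toward C4, and that C3 would be the natural site to receive it. A pair of ends matched in this way should, in the forecaster's view, close with some transfer of charge across the gap, and that should make the climb easier than for a plain hydrocarbon closure. Against this the forecaster thought that the small ring, the loss of the cumulated unit and the pyramidalization of C4 would each cost something. It guessed a barrier of middling height from that balance. For the new bond at the saddle point the forecaster expected a distance typical of a carbon-carbon bond in the making between an alkene carbon and a cumulene carbon. The forecaster judged that the energy released would be small at best, so it expected a transition state in the middle of the path.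

Now we draw it ourselves. The reactant is `C=[C:3]=[N:9]/[C:5](N)=[CH:4]/C` and the product is `C=[C:3]1[N:9]=[C:5](N)[CH:4]1C`. C4 carries a methyl group, C5 carries the amino group, N9 links C5 to C3, and C3 holds the terminal methylene. C4-C3 forms, and that closes a ring of four atoms in the product. In the drawings C5-C4 drops to a single bond, C5-N9 rises to a double bond, and N9-C3 drops to a single bond.

We begin with geometry. The optimised saddle point shows a C4-C3 distance of 2.15 Å at the transition state, against a C4-C3 distance of 1.54 Å at the product end of the path. On this length, the blind forecast of 2.05 Å for C4-C3 at the transition state is 0.10 Å shorter than the calculated value and counts as a hit.

Next we ask how high the climb is. A word on convention before the number: energies are given in electronic energy at ωB97M-V/def2-TZVP//B3LYP-D3(BJ)/def2-SVP in the gas phase, unless something else is named, and a barrier is counted from the minimum at the reactant end of the path. For the closure the calculation finds a barrier of 27.2 kcal/mol in electronic energy above the minimum at the reactant end of the path at ωB97M-V/def2-TZVP//B3LYP-D3(BJ)/def2-SVP in the gas phase. The blind forecast of 24.0 kcal/mol for the barrier in electronic energy above the minimum at the reactant end of the path at ωB97M-V/def2-TZVP//B3LYP-D3(BJ)/def2-SVP in the gas phase lies 3.2 kcal/mol under the calculated value. The far side of the path comes out with a reaction energy of -12.6 kcal/mol in electronic energy between the minima at the two ends of the path at ωB97M-V/def2-TZVP//B3LYP-D3(BJ)/def2-SVP in the gas phase. At this level, the closure releases more energy than the forecaster expected.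

What remains is where on the path the saddle point sits. Here we need bond orders, and the charges are IAO charges and the bond orders are of Wiberg's kind, in the IAO basis, at B3LYP-D3(BJ)/def2-SVP. Around the ring we read C4-C3 with a bond order of 0.46 at the transition state, C5-C4 with a bond order of 1.30 and C5-N9 with a bond order of 1.27. The fourth side is N9-C3 with a bond order of 1.51. For the new bond, C4-C3 stands at 43% of its change in bond order, and the path runs in one stage. As to the position of the saddle point, the blind forecast that the transition state would be central holds: the saddle point is central.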